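The forecaster could see the structures, the bonds that change, the level, the medium and what was asked, and it could see no number of the calculation. The reaction as drawn is `CO[B:1](OC)[CH2:3][C:4]#[CH:8].COC(=O)[CH:6]=[O:7]>>COC(=O)[C@@H:6]([CH:8]=[C:4]=[CH2:3])[O:7][B:1](OC)OC`.

The step drawn here, read from left to right, is a propargylboration of an aldehyde, in which the far end of the triple bond takes the carbonyl carbon over a ring of six.

Partner A is `[CH:8]#[C:4][CH2:3][B:1](OC)OC`, which bears B1, C3, C4 and C8, and partner B is `COC(=O)[CH:6]=[O:7]`, which bears C6 and O7.

What can be read off the drawing? C3 is the methylene end of partner A and is joined to B1, which also bears two methoxy groups. C8 is the far end of the triple bond. In partner B, O7 is the carbonyl oxygen of the aldehyde, and C6 bears the ester group. Two bonds form, C8-C6 and B1-O7, and one breaks, C3-B1. As drawn, C8-C4 goes from a triple to a double bond, C4-C3 rises to a double bond, and O7-C6 drops to a single bond. No atom in the drawn species carries a formal charge.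

What should such a step look like? The forecaster pictured six atoms closing into a ring as O7 reached for B1 and C8 reached for C6. The forecaster reasoned that the two methoxy groups would temper the acidity of B1 and leave it enough of an empty orbital to bind O7. It expected the oxygen-boron contact to run ahead of the carbon-carbon bond. B1-O7 should then be fairly short at the transition state, and C8-C6 should still be long. The forecaster argued that the ester group would make C6 a better acceptor and lower the barrier. The forecaster assumed that organising the cyclic array would add a cost in free energy. It guessed a value for the barrier above the complex of the two partners with that cost included. The forecaster concluded that the transition state would be central.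

Is there a single saddle point between the two ends? The calculation locates one with a single imaginary frequency of 205i cm-1. The path runs in one stage.

How far apart do the two carbons stand there? The optimised structure has C8-C6 at 2.35 Å at the transition state. The forecast of 2.25 Å for C8-C6 came out 0.10 Å too short, which counts as a hit. The path closes this bond at C8-C6 at 1.52 Å at the product end of the path.

And the contact between oxygen and boron? Here the saddle point has B1-O7 at 1.61 Å at the transition state. The forecast of 1.70 Å for B1-O7 came out 0.09 Å too long, which counts as a hit. The same bond ends at B1-O7 at 1.37 Å at the product end of the path.

What of the bond that has to break? It starts from C3-B1 at 1.60 Å at the reactant end of the path and reaches C3-B1 at 1.73 Å at the transition state.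

Lengths alone leave the next question open, and it needs a convention. By bond order is meant the Wiberg bond order in the IAO basis, by charge the IAO charge, at B3LYP-D3(BJ)/def2-SVP. How far has each bond come at the transition state? The structure there has C8-C6 with a bond order of 0.22 at the transition state, B1-O7 with a bond order of 0.61 and C3-B1 with a bond order of 0.69. C8-C6 stands at 22% of its change in bond order, and B1-O7 stands at 56% of its change in bond order. For the bond that breaks, C3-B1 stands at 24% of its change in bond order. On average the three forming and breaking bonds stand at 34% of their change in bond order. The blind forecast that the transition state would be central does not hold: the transition state is early. B1-O7 is further along than C8-C6 at the transition state, and along the path C3-B1 lags behind B1-O7.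

Which bond carries the motion across the saddle point? In the calculation, of the stretching of the three forming and breaking bonds in the imaginary mode, C8-C6 makes up 78%.

What do the frontier orbitals of the two partners show? The gap from the HOMO of partner B to the LUMO of partner A at B3LYP-D3(BJ)/def2-SVP, 8.3 eV, is larger than the gap from the HOMO of partner A to the LUMO of partner B at B3LYP-D3(BJ)/def2-SVP, 4.3 eV. The charges at the saddle point come next: partner B has given up 0.06 e of charge at the transition state, and partner A has taken up 0.06 e of charge at the transition state.

That leaves the energies. Energies are given in free energy (harmonic, 1 M) at ωB97M-V/def2-TZVP//B3LYP-D3(BJ)/def2-SVP in the gas phase, unless something else is named, and a barrier is counted from the complex of the two partners.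

What does it cost to bring each partner into its shape at the transition state? The electronic distortion energy of partner B at B3LYP-D3(BJ)/def2-SVP in the gas phase, 4.9 kcal/mol, is smaller than that of partner A, 32.2 kcal/mol. Set against this stands an electronic interaction energy of -38.1 kcal/mol between the two distorted partners at the transition state at B3LYP-D3(BJ)/def2-SVP in the gas phase.

What separates the two ends of the path? The calculation has a reaction energy in free energy (harmonic, 1 M) between the minima at the two ends of the path at ωB97M-V/def2-TZVP//B3LYP-D3(BJ)/def2-SVP in the gas phase that comes to -40.6 kcal/mol.

How high is the pass itself? Computed for this step is a barrier in free energy (harmonic, 1 M) above the complex of the two partners at ωB97M-V/def2-TZVP//B3LYP-D3(BJ)/def2-SVP in the gas phase that comes to 14.0 kcal/mol. The blind forecast of 17.0 kcal/mol for the barrier in free energy (harmonic, 1 M) above the complex of the two partners at ωB97M-V/def2-TZVP//B3LYP-D3(BJ)/def2-SVP in the gas phase came out 3.0 kcal/mol too high.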